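`Br[C:1]([CH:3]=[CH2:2])=[CH2:8].C[N:6](C)/[CH:7]=[CH:10]/C=O`

What has to be made here, and what given up? Two bonds form, C2-C10 and C8-C7, between the diene `[CH2:2]=[CH:3][C:1](=[CH2:8])Br` and the alkene `C[N:6](C)/[CH:7]=[CH:10]/C=O`. Within the diene, C2-C3 drops to a single bond, C1-C8 drops to a single bond, and C3-C1 rises to a double bond. In the other molecule C10-C7 drops to a single bond. The product `C[N:6](C)[C@@H:7]1[CH2:8][C:1](Br)=[CH:3][CH2:2][C@H:10]1C=O` is a six-membered carbon ring that carries bromine on C1, the dimethylamino group on C7 and the formyl group on C10. The saddle point that was located is endo, with the diene s-cis.

How high is the barrier? Before any figure can be trusted, one has to ask what kind of figure it is. For what comes next, the level is ωB97M-V/def2-TZVP//B3LYP-D3(BJ)/def2-SVP in the gas phase and the energies are given in electronic energy, unless something else is named; a barrier is counted from the separated molecules. Under that convention the climb comes out as a barrier of 26.1 kcal/mol in electronic energy above the separated molecules at ωB97M-V/def2-TZVP//B3LYP-D3(BJ)/def2-SVP in the gas phase.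

What do the vibrations of the nuclei do to it? With the zero-point term included one obtains a barrier of 27.4 kcal/mol in electronic energy with zero-point energy above the separated molecules at ωB97M-V/def2-TZVP//B3LYP-D3(BJ)/def2-SVP in the gas phase. The thermal step comes next, and going from electronic energy to enthalpy at B3LYP-D3(BJ)/def2-SVP in the gas phase moves the barrier, counted from the separated molecules, by 0.5 kcal/mol, which counts as about the same. The free energy of activation is the difference in free energy between the saddle point and the starting molecules, the quantity that enters the exponent of a rate expression. For this step it is a barrier of 41.4 kcal/mol in free energy (harmonic, 1 atm) above the separated molecules at ωB97M-V/def2-TZVP//B3LYP-D3(BJ)/def2-SVP in the gas phase. Does the handling of the softest vibrations matter? Treated the other way, they lead to a barrier of 41.9 kcal/mol in free energy (low modes after Grimme, 1 atm) above the separated molecules at ωB97M-V/def2-TZVP//B3LYP-D3(BJ)/def2-SVP in the gas phase. And the standard state? Changing it alone yields a barrier of 39.5 kcal/mol in free energy (harmonic, 1 M) above the separated molecules at ωB97M-V/def2-TZVP//B3LYP-D3(BJ)/def2-SVP in the gas phase.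

How does the figure depend on the functional and basis, if the geometries are left alone? Set side by side, keeping the structures of the saddle point and of the minima on both sides as B3LYP-D3(BJ)/def2-SVP gave them, the barrier in electronic energy above the separated molecules in the gas phase is 20.1 kcal/mol at B3LYP-D3(BJ)/def2-SVP, 24.1 kcal/mol at B3LYP-D3(BJ)/def2-TZVP, 25.5 kcal/mol at M06-2X/def2-TZVP, 21.1 kcal/mol at PBE0-D3(BJ)/def2-TZVP and 26.1 kcal/mol at ωB97M-V/def2-TZVP. Against the geometry's own level, going from B3LYP-D3(BJ)/def2-SVP to B3LYP-D3(BJ)/def2-TZVP//B3LYP-D3(BJ)/def2-SVP, in electronic energy in the gas phase, raises the barrier, counted from the separated molecules, by 4.0 kcal/mol. With another functional, going from B3LYP-D3(BJ)/def2-SVP to M06-2X/def2-TZVP//B3LYP-D3(BJ)/def2-SVP, in electronic energy in the gas phase, raises the barrier, counted from the separated molecules, by 5.4 kcal/mol. For the remaining one, going from B3LYP-D3(BJ)/def2-SVP to PBE0-D3(BJ)/def2-TZVP//B3LYP-D3(BJ)/def2-SVP, in electronic energy in the gas phase, moves the barrier, counted from the separated molecules, by 0.9 kcal/mol, which counts as about the same.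

What of a surrounding medium? For the polar case, going from the gas phase to the SMD (solvation model based on density) continuum model of acetonitrile at B3LYP-D3(BJ)/def2-SVP, in electronic energy, moves the barrier, counted from the separated molecules, by 0.6 kcal/mol, which counts as about the same. With the other continuum treatment, going from the gas phase to a conductor-like polarizable continuum model of acetonitrile at B3LYP-D3(BJ)/def2-SVP, in electronic energy, moves the barrier, counted from the separated molecules, by 1.0 kcal/mol, which counts as about the same. For the aromatic solvent, going from the gas phase to the SMD (solvation model based on density) continuum model of toluene at B3LYP-D3(BJ)/def2-SVP, in electronic energy, moves the barrier, counted from the separated molecules, by 1.0 kcal/mol, which counts as about the same. Finally, going from the gas phase to a conductor-like polarizable continuum model of toluene at B3LYP-D3(BJ)/def2-SVP, in electronic energy, moves the barrier, counted from the separated molecules, by 0.6 kcal/mol, which counts as about the same.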